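What sits on the reacting atoms? The reactant `C/C=[C:9](N)\[C:4]([OH:7])=[CH:5]/N` is a chain of four conjugated carbons with a methyl group at one end. C9 bears an amino group, C4 bears the hydroxyl group through O7, and C5 bears a hydrogen and the second amino group. The same molecule, labelled for the other channel, is `C/[CH:2]=[C:9](N)\[C:4](O)=[CH:5]/N`; there C2 is the carbon that holds the methyl group.

Which bonds change in each channel? In channel 1 a new bond C9-C5 forms and C4-C9 breaks, while C4-C5 drops to a single bond and C4-O7 rises to a double bond. The product `[H]/[O+:7]=[C-:4]/[CH:5](N)/[C:9](N)=C\C` is drawn with a positive formal charge on O7 and a negative one on C4, and C5 now holds both the amino group and the propenyl fragment. In channel 2 only one bond forms, C5-C2. The product `C[CH:2]1[CH:5](N)[C:4](O)=[C:9]1N` is a four-membered ring. In it C4-C5 drops to a single bond, C9-C2 drops to a single bond, and C4-C9 rises to a double bond.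

What would one expect from the structures alone? The forecaster reasoned that the ring closure of channel 2 would turn two double bonds into one single bond and one new double bond without separating charge. It reasoned that the amino and hydroxyl groups should keep this barrier moderate. For channel 1 the forecaster pictured the product as a carbene-like centre written with separated charges, and it thought that making such a centre through a three-centre shift should be very demanding. The forecaster thought that the amino group on C9 would help only a little. The forecaster judged that channel 2 would win by a wide margin.

On conventions: energies are given in electronic energy at B3LYP-D3/TZVP in the gas phase, unless something else is named, and a barrier is counted from the reactant as the data set optimised it on its own. The energies are the RGD1 data set's own, at B3LYP-D3/TZVP; the set assigned each saddle point to its reaction with a trained classifier and reports no path followed from any of them at a DFT level; bond orders and charges are ours, at B3LYP-D3(BJ)/def2-SVP on the data set's geometries.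

On the ranking of the two: the blind forecast that channel 2 would have the lower barrier holds: the barrier in electronic energy at B3LYP-D3/TZVP in the gas phase (above the reactant as the data set optimised it on its own) on channel 1, 65.9 kcal/mol, is higher than that on channel 2, 45.4 kcal/mol. The blind forecast of 25.0 kcal/mol for the gap by which channel 2 would lie below the other, both barriers taken in electronic energy at B3LYP-D3/TZVP in the gas phase (above the reactant as the data set optimised it on its own), came out 4.5 kcal/mol too large.

How high does each channel stand against the other? By the computed energies, channel 2 has the lower barrier of the two channels told here, and the barrier in electronic energy at B3LYP-D3/TZVP in the gas phase (above the reactant as the data set optimised it on its own) of channel 2 lies 20.5 kcal/mol below that of channel 1.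

How far have the bonds come at each saddle point? Here bond orders are Wiberg bond orders in the IAO basis, at B3LYP-D3(BJ)/def2-SVP on the data set's geometries. In channel 1, C4, C5 and C9 form a three-membered ring at the transition state, with the change at C4-O7 lying outside it. There C9-C5 stands at 57% of its change in bond order at the transition state of channel 1, and C4-C9 stands at 56% of its change in bond order. Set side by side, C9-C5 and C4-C9 are about equally far along at the transition state of channel 1, and the calculation assigns a synchronicity of 0.98 at the transition state of channel 1. In channel 2 the four reacting atoms form a ring of four, and C5-C2 stands at 47% of its change in bond order at the transition state of channel 2. As to position, the transition state is central in both channels.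

What do the product sides look like in energy? For the two products, the reaction energy in electronic energy at B3LYP-D3/TZVP in the gas phase (between the molecules of the two sides, each as the data set optimised it on its own) on channel 2, 7.6 kcal/mol, is lower than that on channel 1, 44.6 kcal/mol.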